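I start with the drawing: `c1ccc(-[c:2]2[cH:4][cH:9]o[cH:3]2)cc1.FC[CH:8]=[O:1]>>FC[C@@H:8]1[C@@H:3]2O[C@@H:9]([CH:4]=[C:2]2c2ccccc2)[O:1]1`. C2 carries the phenyl group and sits next to C3. C3 and C9 are the two ring carbons bonded to the ring oxygen. C8 is the aldehyde carbon, and it carries the fluoromethyl group. O1 is the aldehyde oxygen.

Now the bonds. Two bonds form: C3-C8 and C9-O1. C8-O1 drops to a single bond. C2-C4 rises to a double bond. C3-C2 and C4-C9 each drop to a single bond. The step drawn here, read from left to right, is a hetero-Diels-Alder reaction of a diene with a heterodienophile.

I fix the structures next. The saddle point and the minima on both sides were optimised at B3LYP-D3(BJ)/def2-SVP, in gas phase. At the saddle point the reacting atoms form a ring of six atoms, and the transition state is exo. Every other level is a single point on those same structures.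

Three questions are open. How high is the barrier at the level of the optimisation? What do the other levels give for this saddle point? How far does each stand from the opening value?

What follows is electronic energy at B3LYP-D3(BJ)/def2-SVP in the gas phase, with each barrier counted from the separated molecules, wherever nothing else is named. I begin there. The calculation gives a 15.1 kcal/mol barrier above the separated molecules, in electronic energy at B3LYP-D3(BJ)/def2-SVP in the gas phase. Changing the basis set alone brings a 19.2 kcal/mol barrier above the separated molecules, in electronic energy at B3LYP-D3(BJ)/def2-TZVP//B3LYP-D3(BJ)/def2-SVP in the gas phase. I keep that basis set and change the method, and I get a 20.6 kcal/mol barrier above the separated molecules, in electronic energy at ωB97X-D/def2-TZVP//B3LYP-D3(BJ)/def2-SVP in the gas phase. Back on the opening basis set, another method yields an 11.7 kcal/mol barrier above the separated molecules, in electronic energy at PBE0-D3(BJ)/def2-SVP//B3LYP-D3(BJ)/def2-SVP in the gas phase. The last level has a basis set of its own, and there I find a 15.1 kcal/mol barrier above the separated molecules, in electronic energy at M06-2X/6-31G(d)//B3LYP-D3(BJ)/def2-SVP in the gas phase.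

Now the two sides of the reaction. Where does the product lie against the separated reactants? I take the levels in the same order. I begin with a -1.1 kcal/mol reaction energy between the separate, relaxed molecules of the two sides, in electronic energy at B3LYP-D3(BJ)/def2-SVP in the gas phase. Next comes a 3.7 kcal/mol reaction energy between the separate, relaxed molecules of the two sides, in electronic energy at B3LYP-D3(BJ)/def2-TZVP//B3LYP-D3(BJ)/def2-SVP in the gas phase. The third level gives a -0.6 kcal/mol reaction energy between the separate, relaxed molecules of the two sides, in electronic energy at ωB97X-D/def2-TZVP//B3LYP-D3(BJ)/def2-SVP in the gas phase. The fourth gives a -8.7 kcal/mol reaction energy between the separate, relaxed molecules of the two sides, in electronic energy at PBE0-D3(BJ)/def2-SVP//B3LYP-D3(BJ)/def2-SVP in the gas phase. The last gives a -8.1 kcal/mol reaction energy between the separate, relaxed molecules of the two sides, in electronic energy at M06-2X/6-31G(d)//B3LYP-D3(BJ)/def2-SVP in the gas phase.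

I return to the barriers and set each against the level of the optimisation. From B3LYP-D3(BJ)/def2-SVP to B3LYP-D3(BJ)/def2-TZVP//B3LYP-D3(BJ)/def2-SVP the barrier, counted from the separated molecules, rises by 4.1 kcal/mol; both barriers are in electronic energy in the gas phase. I go on to the third level: from B3LYP-D3(BJ)/def2-SVP to ωB97X-D/def2-TZVP//B3LYP-D3(BJ)/def2-SVP the barrier, counted from the separated molecules, rises by 5.5 kcal/mol; both barriers are in electronic energy in the gas phase. Then the fourth: from B3LYP-D3(BJ)/def2-SVP to PBE0-D3(BJ)/def2-SVP//B3LYP-D3(BJ)/def2-SVP the barrier, counted from the separated molecules, falls by 3.4 kcal/mol; both barriers are in electronic energy in the gas phase. One level remains: from B3LYP-D3(BJ)/def2-SVP to M06-2X/6-31G(d)//B3LYP-D3(BJ)/def2-SVP the barrier, counted from the separated molecules, moves by 0.0 kcal/mol: the two values count as about the same; both barriers are in electronic energy in the gas phase.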